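Two bonds have to be made in `C[N-:1][N+:4]#[C:2]C(F)(F)F.CC(=O)N[C:7](C)=[CH2:9]>>CC(=O)N[C@:7]1(C)[C:2](C(F)(F)F)=[N:4][N:1](C)[CH2:9]1`: C2-C7 and N1-C9. Nothing is cut outright in the drawing, but C7-C9 drops to a single bond, and C2-N4 is drawn triple on the left and double on the right. Take the first partner, `C[N-:1][N+:4]#[C:2]C(F)(F)F`, atom by atom. N1 carries a methyl group and the formal minus charge, N4 carries the formal plus charge, and C2 carries the trifluoromethyl group. The second partner, `[CH2:9]=[C:7](C)NC(C)=O`, has a methyl group and the amide nitrogen on C7, while C9 is a plain methylene end. C2 has to reach C7 and N1 has to reach C9, so a ring closes through N4. The product `CC(=O)N[C@@]1(C)CN(C)N=C1C(F)(F)F` has a five-membered ring, with a methyl group on a ring nitrogen and the trifluoromethyl group on a ring carbon next to the carbon that holds the amide nitrogen. The step drawn here, read from left to right, is a 1,3-dipolar cycloaddition of a nitrile imine to an alkene.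

A chemist about to try this wants to know how high the climb is, where its top lies on the path, and how the two new bonds share the work. The level is B3LYP-D3(BJ)/def2-SVP in the gas phase, the energies are given in electronic energy and a barrier is counted from the complex of the two partners, unless something else is named. Bond orders are Wiberg bond orders in the IAO basis.

Start with the gaps between C2 and C7 and between N1 and C9: the point at 25% of the stretch of the path in which the bonds change has an electronic energy at B3LYP-D3(BJ)/def2-SVP in the gas phase of 14.5 kcal/mol above the complex of the two partners, with 2.43 Å for C2-C7 (bond order 0.16), 2.42 Å for N1-C9 (0.17). Where does the transition state lie? The transition state is reached at 32% of the stretch of the path in which the bonds change. How high is that top? The climb comes out as a barrier of 15.0 kcal/mol at B3LYP-D3(BJ)/def2-SVP in the gas phase, in electronic energy, above the complex of the two partners. Beside it stands a barrier of 16.7 kcal/mol at ωB97M-V/def2-TZVP//B3LYP-D3(BJ)/def2-SVP in the gas phase, in electronic energy, above the complex of the two partners.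

How far have C2-C7 and N1-C9 come by the top, going by their bond orders? The two forming bonds have made 25% of their change in bond order at the transition state, on average: by that measure (under 40% early, over 60% late) it is early; where it lies on the way, in per cent of the stretch, is another measure. Do C2-C7 and N1-C9 change together, or does one run ahead of the other? Along the path N1-C9 and C2-C7 change together.

Past the top, look again at C2 and C7 and at N1 and C9: the point at 51% of the stretch of the path in which the bonds change has an electronic energy at B3LYP-D3(BJ)/def2-SVP in the gas phase of 10.5 kcal/mol above the complex of the two partners, with 2.15 Å for C2-C7 (bond order 0.47), 2.13 Å for N1-C9 (0.50). The point at 51% of that stretch is not the path's end: its energy stands 64.9 kcal/mol above the minimum at the product end of the path. For the step as drawn, the calculation finds a -54.4 kcal/mol reaction energy at B3LYP-D3(BJ)/def2-SVP in the gas phase, in electronic energy, between the minima at the two ends of the path.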